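I start with what is drawn. The methyl member reacts like this: `C1CC1[N+:5](=[CH2:6])[O-:3].C/[CH:2]=[CH:1]/C>>C[C@H:2]1[CH2:6][N:5](C2CC2)[O:3][C@@H:1]1C`. The nitrone `[CH2:6]=[N+:5]([O-:3])C1CC1` carries a cyclopropyl group on N5. Its reacting ends are O3 and the methylene end C6. The alkene `C/[CH:2]=[CH:1]/C` has one methyl group on C2 and one on C1. C6 bonds to C2. O3 bonds to C1. Those are the two bonds that form. The product holds a ring of five atoms.

Now the nitro member. Its alkene is `C/[CH:1]=[CH:2]/[N+](=O)[O-]`. The nitrone stays as it was. C1 keeps its methyl group. On C2 the methyl group gives way to a nitro group. That is the one change. It sits directly on C2, an atom that gains a bond.

What would one expect from the structures alone? The forecaster reasoned that the nitro group would make the alkene strongly electron-poor. It expected the energy gap between the filled orbital of the nitrone and the empty orbital of the alkene to shrink. It thought the methyl partner would offer no such orbital help. The forecaster concluded that the nitro member should have the lower barrier. It also guessed a size for that gap.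

A word on the energies: energies are given in electronic energy at ωB97M-V/def2-TZVP//B3LYP-D3(BJ)/def2-SVP in the gas phase and a barrier is counted from the separated molecules, unless something else is named. The blind forecast that the nitro member would have the lower barrier holds: the barrier in electronic energy above the separated molecules at ωB97M-V/def2-TZVP//B3LYP-D3(BJ)/def2-SVP in the gas phase for the methyl member, 18.5 kcal/mol, is higher than that for the nitro member, 9.6 kcal/mol. On the width of the gap, the blind forecast of 5.0 kcal/mol for the gap by which the nitro member would lie below the other, both barriers taken in electronic energy above the separated molecules at ωB97M-V/def2-TZVP//B3LYP-D3(BJ)/def2-SVP in the gas phase, came out 3.9 kcal/mol too small. Now the change itself, from methyl to nitro: the barrier in electronic energy above the separated molecules at ωB97M-V/def2-TZVP//B3LYP-D3(BJ)/def2-SVP in the gas phase of the nitro member lies 8.9 kcal/mol below that of the methyl member. The calculation also holds a second pair of barriers. The barrier in electronic energy above the separated molecules at B3LYP-D3(BJ)/def2-SVP in the gas phase for the methyl member, 13.8 kcal/mol, is higher than that for the nitro member, 5.3 kcal/mol. Where does each step end? The reaction energy in electronic energy between the separate, relaxed molecules of the two sides at ωB97M-V/def2-TZVP//B3LYP-D3(BJ)/def2-SVP in the gas phase for the methyl member, -36.3 kcal/mol, and that for the nitro member, -36.7 kcal/mol, are about the same.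

I go to the transition states. In each, the reacting atoms form a ring of five atoms. For the nitro member it is the exo transition state. I fix my terms: by bond order is meant the Wiberg bond order in the IAO basis, by charge the IAO charge, at B3LYP-D3(BJ)/def2-SVP. The group sits on C2. So I ask about C6-C2, the bond that forms there, and then about O3-C1. The two members are about the same in the mean share of their change in bond order that the two forming bonds have made and the charge on C2, all at the transition state. How evenly do the bonds change? The synchronicity at the transition state of the nitro member, 0.83, is smaller than that at the transition state of the methyl member, 0.93.

Now the atoms, one at a time. C6 is the nitrone end of C6-C2. The charge on C6 at the transition state of the nitro member, -0.17 e, is more positive than that at the transition state of the methyl member, -0.20 e. I move to O3-C1 and take O3. The charge on O3 at the transition state of the nitro member, -0.40 e, is more positive than that at the transition state of the methyl member, -0.44 e. Then C1, the alkene carbon that keeps its methyl group. The charge on C1 at the transition state of the nitro member, -0.01 e, is more positive than that at the transition state of the methyl member, -0.06 e. Does the charge on C1 at the transition state go along with the barrier in this pair? In this pair the lower barrier in electronic energy above the separated molecules at ωB97M-V/def2-TZVP//B3LYP-D3(BJ)/def2-SVP in the gas phase goes with the less negative charge on C1 at the transition state.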